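Notes to self, one molecule and one step. Boron carries two methoxy groups and a methylene carbon, and that methylene is bonded to a carbonyl carbon bearing a tert-butyl group.

`CO[B:1](OC)[CH2:7][C:2](C(C)(C)C)=[O:8]>>CO[B:1](OC)[O:8][C:2](C(C)(C)C)=[CH2:7]`

As drawn, from left to right, this step is a 1,3-shift of boron from carbon to oxygen in an alpha-boryl ketone.

B1 has three substituents in the reactant: the two methoxy oxygens and C7. C7 is a methylene carbon with two hydrogens, bonded to B1 on one side and to C2 on the other. C2 is the carbonyl carbon, double-bonded to O8 and single-bonded to C7 and to the quaternary carbon of the tert-butyl group. O8 is terminal, bonded to C2 alone. C2 has no hydrogen, and both hydrogens of C7 stay on C7. Both methoxy groups stay on B1, and the tert-butyl group stays on C2. Nothing is lost or added: the two sides are isomers, with one molecule on the left and one on the right.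

Four bonds change, all among B1, C7, C2 and O8. B1-C7 breaks. B1-O8 forms. C7-C2 rises to a double bond. C2-O8 drops to a single bond.

In the product, B1 bears three oxygens, the two methoxy oxygens and O8, and has no bond to carbon. O8 links B1 to C2. C2 bears the tert-butyl group and a double bond to C7, which is now a terminal methylene.

Counted from the reactant at its lowest located minimum; in this class one molecule passes through the saddle point; all at B3LYP-D3(BJ)/def2-SVP in the gas phase, the geometries and harmonic frequencies too. Zero-point energy is what a molecule's vibrations keep at absolute zero; a barrier takes in its change from starting point to saddle point. A correction of -1.8 kcal/mol leads from 28.3 kcal/mol in electronic energy to 26.5 kcal/mol with zero-point energy. 59 reactions of the class are counted: their median correction is -0.8 kcal/mol, and four of five run from -2.0 kcal/mol to -0.1 kcal/mol. A margin of 1.2 kcal/mol around the electronic barrier less 0.8 kcal/mol took in at least four in five of these reactions: keep it for a further reaction. Here: 28.3 kcal/mol less 0.8 kcal/mol leaves 27.5 kcal/mol, against 26.5 kcal/mol computed: 1.0 kcal/mol apart, inside the margin.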